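`[RhH2+:4]<-1<-2(<-[OH]C)(<-[P:5](C(C)C)(C(C)C)CC[P:6]1(C(C)C)C(C)C)<-[CH:1](C[C@]1(C[C@H](O)C(O)(C)C)C=C3C(=CC1=O)OCO3)=[CH2:3]2`

Look first at the organic partner, a six-membered ring ketone with two ring double bonds and a fused five-membered ring holding two oxygens, which sits on rhodium through the allyl arm on its quaternary ring carbon, side-on by C1 and C3: `[RhH2+:4]<-1<-2(<-[OH]C)(<-[P:5](C(C)C)(C(C)C)CC[P:6]1(C(C)C)C(C)C)<-[CH:1](C[C@]1(C[C@H](O)C(O)(C)C)C=C3C(=CC1=O)OCO3)=[CH2:3]2>>[RhH+:4]<-1(<-[P:5](C(C)C)(C(C)C)CC[P:6]1(C(C)C)C(C)C)([C@H:1](C[C@@]1(C=C2OCOC2=CC1=O)C[C@@H](C(C)(O)C)O)[CH3:3])<-[OH]C`. That same quaternary carbon carries a second arm, a chain with two hydroxyl groups, one on a secondary carbon and one on a tertiary carbon bearing two methyls, and in the drawing neither hydroxyl touches the metal. The source of both geometries and energies is OrbMol v2, a neural network potential. Now go round the metal. At the start Rh4 carries bis(diisopropylphosphino)ethane and methanol. The phosphorus atoms P5 and P6 close a five-membered ring with Rh4 through their ethane bridge, each with two isopropyl groups of its own. Beside them Rh4 carries H4 and a second hydride, and only H4 makes the journey. The system holds one positive charge in all, and the counterion was left out. The step is a hydride shift from a cationic rhodium dihydride to the end carbon of a bound alkene. C3-H4 forms while Rh4-H4 and Rh4-C3 turn into an agostic contact. On paper C3 ends as a methyl group, C1 stays on Rh4 with a single bond to the metal, and the second hydride, the oxygen and both phosphorus atoms remain in place. The ketone ring and the diol arm take no part in the bond changes.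

A few things stay open on paper. Does the alkene need to turn before H4 can leave? How far does the alkene bond stretch on the way, and do the phosphorus arms stir? Does H4 lose the metal entirely at the end? And what does the step cost?

Take the turn first. The alkene starts lined up with the bond from Rh4 to H4, so no turn is in the barrier. Now follow the travelling hydrogen. Rh4-H4 runs from 1.57 Å through 1.63 Å at the top to 1.86 Å, and Rh4-C3 stands at 2.24 Å at the top, against 2.27 Å at the outset and 2.33 Å at the finish. C1-C3 goes from 1.37 Å at the outset to 1.42 Å at the top and to 1.50 Å at the finish. Rh4-C1 passes from 2.14 Å at the top to 2.06 Å at the finish. The chelate answers too. Rh4-P5 is 2.35 Å at the top, against 2.41 Å at the outset and 2.26 Å at the finish, and at the top Rh4-P6 is 2.33 Å; it is 2.28 Å at the outset and 2.38 Å at the finish. H4 ends on carbon. C3-H4 is 1.18 Å at the finish. It is not drawn, but at the end H4 and C3 are still held by Rh4, an agostic contact. The saddle-point length of C3-H4 is left out, as the method fixes it less well.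

For the cost, a word on the footing. OrbMol v2 approximates ωB97M-V/def2-TZVPD; a small network taught at that level on similar steps corrected the electronic energies. Read the next figures on that basis. Gas-phase electronic energy is meant, counted from the starting minimum. H4 crosses a barrier of 4.4 kcal/mol. One initial conformer underlies the barrier. The second minimum sits 1.0 kcal/mol below the first. Electronic energies include no zero-point energy, and a hydrogen moves in this step. Forms with the ligands rearranged were not computed. The earlier and later steps of the cycle were left out.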